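In `C(=C\C1[C@@H]([C@]2(CCCC(C)(C)[C@@H]2CC=1)C)C=O)/[CH:7]=[CH:2]/C(OC)=O.C1[CH:6]=[CH:1][CH:4]=[CH:3]1>>O(C)C([C@@H:2]1[C@@H:7](/C=C/C2=CC[C@H]3C(C)(CCC[C@@]3([C@H]2C=O)C)C)[C@H:6]2[CH:1]=[CH:4][C@@H:3]1C2)=O`, which of the two new bonds is the shorter at the saddle point? Let us read the drawing, and you will see what has to be asked. Read left to right, the step is a Diels-Alder reaction. The substrate has two carbon-carbon double bonds in its open chain, and the one that reacts is C2-C7. What sits on its two carbons? C2 carries the methyl ester group; C7 carries the rest of the chain, a second alkene that runs on to a bicyclic ring system bearing an aldehyde group. In the cyclopentadiene, C6-C1 and C4-C3 are the double bonds, C1-C4 is the single bond joining them, and a methylene carbon links C6 to C3.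

What must change? C7-C6 and C2-C3 form. C2-C7, C6-C1 and C4-C3 each drop to a single bond, and C1-C4 rises to a double bond. The two ends of the reacting alkene carry different groups: do the two new bonds differ at the saddle point, and which partner gives electrons? The source of both geometries and energies is a neural network potential, OrbMol v2. The potential was trained to match ωB97M-V with def2-TZVPD. A small network taught on similar steps at the potential's target DFT level corrected geometries and energies alike.

Now for the saddle point. Wiberg bond orders and charges are those of GFN2-xTB. C7-C6 in the transition structure, 2.17 Å, is shorter than C2-C3, 2.21 Å. You can set the product beside it, which has a C7-C6 distance of 1.57 Å at the path's product end and a C2-C3 distance of 1.57 Å at the path's product end. Back at the transition state, the new bonds appear as C7-C6 with a bond order of 0.33 in the transition structure and C2-C3 with a bond order of 0.32. The reacting alkene of the substrate has C2-C7 with a bond order of 1.40. Within the cyclopentadiene ring, the computed structure has C6-C1 with a bond order of 1.44, C1-C4 with a bond order of 1.42 and C4-C3 with a bond order of 1.45. And the electrons? The cyclopentadiene has given up electron density at the transition state, and the substrate has taken up electron density at the saddle point.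

What is the barrier, then? Numbers mean gas-phase electronic energy, counted from the separated molecules. The computation yields a 15.7 kcal/mol barrier. And what is the balance of the whole step? It comes out as an energy change of -25.0 kcal/mol between the isolated, relaxed molecules of the two sides. The barrier belongs to one starting conformer. The carbonyl group on the alkene lies away from the diene (exo), and the other approach is not told here.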